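The bonds to make in `CC(=O)O/[CH:5]=[CH:1]/[CH:2]=[CH2:4].FC[CH:7]=[O:3]>>CC(=O)O[C@@H:5]1[CH:1]=[CH:2][CH2:4][O:3][C@@H:7]1CF` are C5-C7 and C4-O3. The step drawn here, read from left to right, is a hetero-Diels-Alder reaction of a diene with a heterodienophile. I start with the drawing. The diene `[CH2:4]=[CH:2]/[CH:1]=[CH:5]/OC(C)=O` carries its acetate group on C5, and the aldehyde `[O:3]=[CH:7]CF` carries its fluoromethyl group on C7. Both groups end up on the six-membered ring of the product `CC(=O)O[C@@H:5]1[CH:1]=[CH:2][CH2:4][O:3][C@@H:7]1CF`, which runs C5, C1, C2, C4, O3, C7. No atom leaves either molecule. The rest is a reshuffling of double bonds: C5-C1 drops to a single bond, C2-C4 drops to a single bond, C7-O3 drops to a single bond, and C1-C2 rises to a double bond.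

The saddle point and the minima on both sides were optimised at B3LYP-D3(BJ)/def2-SVP. At the saddle point the reacting atoms form a ring of six atoms, and its shape is endo. Two questions are open for anyone planning to make this ring. How high is the barrier on the way there? And how far does that number differ from one level to another?

Here the level is B3LYP-D3(BJ)/def2-SVP in the gas phase, energies are told in electronic energy and a barrier is measured from the separated molecules, save where something else is named. With those structures in hand, the step costs a 16.6 kcal/mol barrier in electronic energy above the separated molecules at B3LYP-D3(BJ)/def2-SVP in the gas phase. For the whole step, the calculation finds a -28.1 kcal/mol reaction energy in electronic energy between the separate, relaxed molecules of the two sides at B3LYP-D3(BJ)/def2-SVP in the gas phase.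

The next calculation keeps the same structures and changes the basis set, as a single point. The step now costs a 22.3 kcal/mol barrier in electronic energy above the separated molecules at B3LYP-D3(BJ)/def2-TZVP//B3LYP-D3(BJ)/def2-SVP in the gas phase. Going from B3LYP-D3(BJ)/def2-SVP to B3LYP-D3(BJ)/def2-TZVP//B3LYP-D3(BJ)/def2-SVP, in electronic energy in the gas phase, raises the barrier, counted from the separated molecules, by 5.7 kcal/mol. The two sides of the reaction now stand apart by a -20.8 kcal/mol reaction energy in electronic energy between the separate, relaxed molecules of the two sides at B3LYP-D3(BJ)/def2-TZVP//B3LYP-D3(BJ)/def2-SVP in the gas phase.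

The last calculation changes the functional too, again as a single point on those structures. Here the step costs a 23.1 kcal/mol barrier in electronic energy above the separated molecules at M06-2X/def2-TZVP//B3LYP-D3(BJ)/def2-SVP in the gas phase. Going from B3LYP-D3(BJ)/def2-SVP to M06-2X/def2-TZVP//B3LYP-D3(BJ)/def2-SVP, in electronic energy in the gas phase, raises the barrier, counted from the separated molecules, by 6.5 kcal/mol. For the whole step, these single points give a -29.3 kcal/mol reaction energy in electronic energy between the separate, relaxed molecules of the two sides at M06-2X/def2-TZVP//B3LYP-D3(BJ)/def2-SVP in the gas phase.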